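Take the anion on the board, `N#CC[C:8]1([C:9](=[O:2])[N-:5][Br:7])CCC1`, and read it from the ring outward. The molecule holds a four-membered carbon ring. One ring carbon, C8, carries two groups: a methylene arm with a cyano group at its end, and the carbonyl carbon C9. C9 holds O2 and N5. N5 bears the formal negative charge and the bromine Br7.

Now the whole step: `N#CC[C:8]1([C:9](=[O:2])[N-:5][Br:7])CCC1>>N#CC[C:8]1([N:5]=[C:9]=[O:2])CCC1.[Br-:7]`. As drawn, from left to right, this step is a Hofmann rearrangement of an N-haloamide anion to an isocyanate and a halide ion.

Which bonds have to change? Compare the two sides of the drawing. C8-N5 forms, C8-C9 breaks and N5-Br7 breaks, so C8 moves from C9 to N5 and the bromine leaves as bromide. C9-N5 rises to a double bond. That leaves you with three questions. Does an intermediate stand between the two ends? How far has each bond come at the top of the path? And which atom takes up the electrons that the bromine carries away?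

Start with the shape of the path. The path has a single stage. Its saddle point has a single imaginary frequency of 470i cm-1. Which motion is that? Of the stretching of the three forming and breaking bonds in the imaginary mode, N5-Br7 makes up 40%.

Now look at the structure itself, which has lengths of 2.12 Å for C8-N5 and 1.79 Å for C8-C9 and 2.55 Å for N5-Br7 at the transition state. What were these bonds at the ends of the path? The anion starts with C8-C9 at 1.55 Å at the reactant end of the path and N5-Br7 at 1.95 Å. On the product side you find C8-N5 at 1.44 Å at the product end of the path.

To say how far each bond has come, you need a convention: by bond order is meant the Wiberg bond order in the IAO basis, by charge the IAO charge, at B3LYP-D3(BJ)/ma-def2-SVP (with p functions on hydrogen). With that in hand, N5-Br7 has covered 65% of the way to its product bond order at the transition state, while C8-C9 has covered 43% of the way to its product bond order, and C8-N5 has covered 24% of the way to its product bond order. Which bond is out in front? At the transition state, N5-Br7 is further along than C8-N5, and at the transition state, N5-Br7 is further along than C8-C9. And in sequence along the path? Along the path N5-Br7 changes before C8-N5.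

Where does the saddle point lie between the two ends? This is a central transition state, and the three forming and breaking bonds have made 44% of their change in bond order on average at the transition state.

Who takes up the electrons? Br7 carries -0.10 e on Br7 at the reactant end of the path and then -0.70 e on Br7 at the transition state. N5 carries -0.58 e on N5 at the reactant end of the path and then -0.36 e on N5 at the transition state.

Only now ask how high the climb is. For the energies, what follows is electronic energy with zero-point energy at ωB97M-V/def2-TZVP on geometries from B3LYP-D3(BJ)/ma-def2-SVP (with p functions on hydrogen) in a conductor-like polarizable continuum model of water, with each barrier counted from the minimum at the reactant end of the path, wherever nothing else is named; the geometries were optimised in that medium too. The calculation gives a barrier of 19.0 kcal/mol above the minimum at the reactant end of the path, in electronic energy with zero-point energy at ωB97M-V/def2-TZVP//B3LYP-D3(BJ)/ma-def2-SVP (with p functions on hydrogen) in a conductor-like polarizable continuum model of water.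

And where does the step end? Next comes a reaction energy of -42.2 kcal/mol between the minima at the two ends of the path, in electronic energy with zero-point energy at ωB97M-V/def2-TZVP//B3LYP-D3(BJ)/ma-def2-SVP (with p functions on hydrogen) in a conductor-like polarizable continuum model of water.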